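The question: how high is the barrier of the step `COc1cccc([C@H:6]2[CH2:7][C:9](=O)[CH2:2]2)c1>>COc1cccc([CH:6]=[CH2:2])c1.O=[C:9]=[CH2:7]`, and how far does that number differ from level to level?

Two bonds have to break, C7-C6 and C2-C9; C7-C9 and C6-C2 each rise to a double bond. The four-membered ring of `COc1cccc([CH:6]2[CH2:7][C:9](=O)[CH2:2]2)c1` holds C6, C7, C9 and C2. C6 carries the benzene ring with its methoxy group, C9 is joined to both C7 and C2 and bears the carbonyl oxygen, and C7 and C2 are the two methylene carbons. Cutting C7-C6 and C2-C9 leaves C6 and C2 as the vinyl group of `C=Cc1cccc(OC)c1`, and C7 and C9 as the two carbons of `C=C=O`. The step drawn here, read from left to right, is a [2+2] cycloreversion of a cyclobutanone to a ketene and an alkene.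

The saddle point of this step and the minima on both sides were optimised at B3LYP-D3(BJ)/def2-SVP in the gas phase; every other level is a single point on those geometries. How high is the barrier at the geometry's own level? What does each of the other levels do to that barrier? And what does the reaction energy come to at each of them? Barriers are counted from the reactant at its lowest located minimum; unless something else is named they are given in electronic energy, in the gas phase, at B3LYP-D3(BJ)/def2-SVP.

The shifts come first, for the four other levels in turn. The first two carry a different basis set from the geometry's own level. To begin with, set against B3LYP-D3(BJ)/def2-SVP, B3LYP/6-31G(d)//B3LYP-D3(BJ)/def2-SVP moves the barrier, counted from the reactant at its lowest located minimum, by 0.0 kcal/mol, which counts as about the same, both in electronic energy in the gas phase (this shift includes the effect of dropping the dispersion correction). Next, set against B3LYP-D3(BJ)/def2-SVP, B3LYP-D3(BJ)/6-31G(d)//B3LYP-D3(BJ)/def2-SVP moves the barrier, counted from the reactant at its lowest located minimum, by 0.1 kcal/mol, which counts as about the same, both in electronic energy in the gas phase. The third level changes both the functional and the basis set. For this one, set against B3LYP-D3(BJ)/def2-SVP, PBE0-D3(BJ)/def2-TZVP//B3LYP-D3(BJ)/def2-SVP raises the barrier, counted from the reactant at its lowest located minimum, by 3.7 kcal/mol, both in electronic energy in the gas phase. The fourth keeps the basis set of the geometry's own level and changes the functional. Here, set against B3LYP-D3(BJ)/def2-SVP, ωB97X-D/def2-SVP//B3LYP-D3(BJ)/def2-SVP raises the barrier, counted from the reactant at its lowest located minimum, by 11.9 kcal/mol, both in electronic energy in the gas phase.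

Now for the barriers themselves, with the geometry's own level at the head and the others in the same order as the shifts. For this saddle point, on the geometries optimised at B3LYP-D3(BJ)/def2-SVP, the saddle point's and those of the minima on both sides, the barrier in electronic energy above the reactant at its lowest located minimum in the gas phase comes to 40.5 kcal/mol at B3LYP-D3(BJ)/def2-SVP, 40.5 kcal/mol at B3LYP/6-31G(d), 40.4 kcal/mol at B3LYP-D3(BJ)/6-31G(d), 44.1 kcal/mol at PBE0-D3(BJ)/def2-TZVP and 52.4 kcal/mol at ωB97X-D/def2-SVP.

The last question concerns the two sides of the equation: the cyclobutanone alone on the one hand, the alkene and the ketene apart on the other. The step carries a reaction energy of 23.9 kcal/mol in electronic energy between the separate, relaxed molecules of the two sides at B3LYP-D3(BJ)/def2-SVP in the gas phase. The first two single points give a reaction energy of 20.4 kcal/mol in electronic energy between the separate, relaxed molecules of the two sides at B3LYP/6-31G(d)//B3LYP-D3(BJ)/def2-SVP in the gas phase and a reaction energy of 25.9 kcal/mol in electronic energy between the separate, relaxed molecules of the two sides at B3LYP-D3(BJ)/6-31G(d)//B3LYP-D3(BJ)/def2-SVP in the gas phase. The remaining two give a reaction energy of 27.8 kcal/mol in electronic energy between the separate, relaxed molecules of the two sides at PBE0-D3(BJ)/def2-TZVP//B3LYP-D3(BJ)/def2-SVP in the gas phase and a reaction energy of 31.2 kcal/mol in electronic energy between the separate, relaxed molecules of the two sides at ωB97X-D/def2-SVP//B3LYP-D3(BJ)/def2-SVP in the gas phase.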